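`CS/[CH:4]=[CH:5]/[CH:3]=[CH2:1].COC(=O)[CH:7]=[CH2:2]`

If we trade the oxygen on C4 for a sulfur, what moves at the transition state, and does anything move beyond C4 itself?

We have two dienes on the board: `C=C/C=C/SC`, carrying the methylthio group, and `C=C/C=C/OC`, carrying the methoxy group. Each meets the ester `C=CC(=O)OC`. We write the step for the methylthio member as `CS/[CH:4]=[CH:5]/[CH:3]=[CH2:1].COC(=O)[CH:7]=[CH2:2]>>COC(=O)[C@H:7]1[C@@H:4](SC)[CH:5]=[CH:3][CH2:1][CH2:2]1`. Two bonds form, C1-C2 and C4-C7, and a ring of six carbons closes. C3-C5 rises to a double bond, while C1-C3, C5-C4 and C2-C7 each drop to a single bond. The varied group sits directly on C4, an atom that gains a bond. C1-C2 forms at the other end of the diene.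

Three questions stand open. Does the barrier move? How do the two new bonds compare at the transition state? What charge does C4 carry there?

We begin with the barrier and our accounting: energies are given in electronic energy at ωB97M-V/def2-TZVP//B3LYP-D3(BJ)/def2-SVP in the gas phase, unless something else is named, and a barrier is counted from the separated molecules. In the calculation, going from the methoxy member to the methylthio member lowers the barrier in electronic energy above the separated molecules at ωB97M-V/def2-TZVP//B3LYP-D3(BJ)/def2-SVP in the gas phase by 1.3 kcal/mol, from 16.1 kcal/mol to 14.8 kcal/mol.

Before we turn to the transition states, one more convention: bond orders are Wiberg bond orders in the IAO basis and charges are IAO charges, at B3LYP-D3(BJ)/def2-SVP. The methylthio member comes to an endo transition state, its ester carbonyl s-cis to the C2-C7 double bond and its reacting atoms in a ring of six. The methoxy member has an endo transition state with a ring of six reacting atoms and the ester carbonyl s-cis to the C2-C7 double bond.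

The group stands on C4. The bond to ask about next is C4-C7. In the optimised structures, C4-C7 at the transition state of the methylthio member, 2.59 Å, is longer than C1-C2, 2.01 Å, and C4-C7 at the transition state of the methoxy member, 2.56 Å, is longer than C1-C2, 2.02 Å. Which bond has come further in each member? At the transition state of the methylthio member, C1-C2 is further along than C4-C7, and at the transition state of the methoxy member, C4-C7 is less advanced than C1-C2. Setting the two members side by side, the two members are about the same in the C1-C2 distance, the C4-C7 distance, the charge on C1, the charge on C2 and the charge on C7, all at the transition state. As for the place on the path, the transition state is early in both members.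

Now we look at C4 itself, the carbon that bears the group. At this carbon, the charge on C4 at the transition state of the methoxy member, 0.11 e, is more positive than that at the transition state of the methylthio member, -0.24 e.

And where does the step end? For the finished ring, the reaction energy in electronic energy between the separate, relaxed molecules of the two sides at ωB97M-V/def2-TZVP//B3LYP-D3(BJ)/def2-SVP in the gas phase for the methoxy member, -42.1 kcal/mol, is higher than that for the methylthio member, -45.9 kcal/mol.

Last, we go back to the barrier in the calculation: the barrier in electronic energy above the separated molecules at B3LYP-D3(BJ)/def2-SVP in the gas phase for the methylthio member, 6.8 kcal/mol, is lower than that for the methoxy member, 8.6 kcal/mol.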